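`[N-:5]=[N+:7]=[O:4].CC(C)(C)[CH:8]=[CH2:2]>>CC(C)(C)[C@H:8]1[N:5]=[N:7][O:4][CH2:2]1`

`[N-:5]=[N+:7]=[O:4].CC(C)(C)OC(=O)[CH:8]=[CH2:2]>>CC(C)(C)OC(=O)[C@@H:8]1[N:5]=[N:7][O:4][CH2:2]1`

One class holds both reactions shown: taken from left to right as drawn, either one is a 1,3-dipolar cycloaddition of nitrous oxide to an alkene.

Nitrous oxide stands on the left-hand side of both the tert-butyl member and the tert-butoxycarbonyl member, drawn as the chain N5, N7, O4 with a negative formal charge on N5 and a positive one on N7. Beside it stands a monosubstituted alkene, whose double bond joins the methylene carbon C2 to the substituted carbon C8. Each right-hand side is one molecule: a ring of five atoms running C8, N5, N7, O4, C2 and back to C8, with both formal charges gone. The two members share their bond changes. O4-C2 forms, joining the oxygen end of the nitrous oxide unit to the methylene carbon, and N5-C8 forms, joining the terminal nitrogen to the substituted carbon. C2-C8 drops to a single bond, and O4-N7 drops to a single bond. One group separates the members: a tert-butyl group in the tert-butyl member, and in the tert-butoxycarbonyl member a tert-butoxycarbonyl group attached through its carbonyl carbon. On both sides the group stands on C8, itself an atom whose bonds change: on the left-hand side an alkene carbon, on the right-hand side a ring carbon bonded to N5 and C2.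

The structures of reactants and products were optimised once, in the gas phase, and both media use them; neither the kind of energy nor the level changes: each number is an electronic reaction energy at B3LYP-D3(BJ)/def2-SVP; two reaction energies within 1.0 kcal/mol of each other are too close to call; otherwise the more negative one is named as the lower; one definition serves both members: right-hand side less left-hand side, taken between the separate, relaxed molecules of the two sides. In the gas phase, -9.3 kcal/mol is computed as the reaction energy of the tert-butyl member, -4.1 kcal/mol as that of the tert-butoxycarbonyl member: a difference of 5.2 kcal/mol, and the tert-butyl member lies lower. The tert-butyl member's reaction energy in a conductor-like polarizable continuum model of acetonitrile amounts to -12.0 kcal/mol, the tert-butoxycarbonyl member's to -5.9 kcal/mol; the two differ by 6.1 kcal/mol, with the tert-butyl member the lower. On paper, the tert-butoxycarbonyl member's reaction forwards and the tert-butyl member's backwards add up to an exchange, whose energy is the tert-butoxycarbonyl member's reaction energy less the tert-butyl member's. The shifts from the gas phase to the conductor-like model of acetonitrile are -2.7 kcal/mol (the tert-butyl member) and -1.8 kcal/mol (the tert-butoxycarbonyl member); the difference reads +5.2 kcal/mol in the gas phase and +6.1 kcal/mol in the conductor-like model of acetonitrile and so changes by 0.9 kcal/mol. For 242 counted pairs from 211 reactions of the class, signs aside, the median is 1.8 kcal/mol for a reaction energy's shift and 0.6 kcal/mol for a difference's change, and 1.3 kcal/mol bounds the change in eight pairs out of ten; for the 177 pairs that can be ranked in the gas phase, the ranking in the conductor-like model of acetonitrile is the same in 161, reversed in 1 and too close to call in 15; this pair was itself counted for the class. If a pair is a new one of this class, no correction is applied: the difference in the gas phase is taken over in the conductor-like model of acetonitrile, and eight times out of ten that misses by 1.3 kcal/mol or less; the ranking is kept in 161 of 177 ranked pairs; one reaction energy alone shifts by 1.8 kcal/mol in the median, at least double the 0.6 kcal/mol of a difference; the 1.3 kcal/mol reflects how the differences scatter, not how accurate the continuum model is. Carried over unchanged, this pair's difference would be off by 0.9 kcal/mol, within the 1.3 kcal/mol allowed; the tert-butyl member stays the lower member, in the gas phase and in the conductor-like model of acetonitrile.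

How often such an estimate holds was counted on some computed cases of the class; for further cases it may hold less often.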